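The step is drawn as `CC(C)Oc1ccc[c:5]([C:3](=O)[N:8]=[N+:2]=[N-:6])c1>>CC(C)Oc1ccc[c:5]([N:8]=[C:3]=O)c1.[N:2]#[N:6]`. On the left, a benzene ring carries an isopropoxy group and an acyl azide group. The acyl azide group sits on the ring carbon C5, and both ring neighbours of C5 bear hydrogen. One of those neighbours stands between C5 and the ring carbon that holds the isopropoxy oxygen, which places the two groups meta to each other. The isopropoxy group sits on none of the reacting atoms. C3 is the carbonyl carbon, bonded to C5, to its oxygen and to N8. N8 is the azide nitrogen joined to C3, and it is also bonded to N2. N2 is the central azide nitrogen and carries the formal positive charge, while N6 is the terminal nitrogen and carries the formal negative charge.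

As drawn, from left to right, this step is a Curtius rearrangement.

The right side holds two molecules, the aryl isocyanate `CC(C)Oc1ccc[c:5]([N:8]=[C:3]=O)c1` and dinitrogen `[N:2]#[N:6]`. The benzene ring and its isopropoxy group appear on both sides as the same unit, but the atom attached at C5 differs: C3 on the left, N8 on the right. In bond terms, C5-N8 forms, C5-C3 breaks and N8-N2 breaks, which makes one new bond and two lost. Two further bonds change their order, as the drawn structures also show. C3-N8 rises to a double bond, and N2-N6 rises to a triple bond. The carbonyl oxygen is bonded to C3 on both sides, and on the right C3 has just two neighbours, this oxygen and N8. N8 ends between C3 and C5, while N2 and N6 leave as a separate neutral molecule, and the formal charges of the azide group are gone from the right side. The drawing fixes these two ends of the step and the list of bonds that change; the path between the two ends is a matter for the calculation.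

A bond's progress is the share made of its change in Wiberg bond order from end to end of the path; the energies, electronic, in the gas phase, at B3LYP-D3(BJ)/def2-SVP, count from the minimum at the reactant end of the path. The barrier comes to 41.0 kcal/mol, the reaction energy to -46.0 kcal/mol. The saddle point has C5-N8 at 2.12 Å (bond order 0.18), C5-C3 at 1.56 Å (bond order 0.81) and N8-N2 at 1.78 Å (bond order 0.49). On the mean the three forming and breaking bonds have come 34% of their way at the saddle point; the 205 steps of its class computed alike show a median of 34%, eight of ten between 33% and 36%: this step lies at that median. These steps split at their median reaction energy, -47.6 kcal/mol: the more downhill half has its saddle points at a median of 35%, the other half at 34%: within a point of each other: in this class the two halves do not part; this step is of the less downhill half. Taken class by class, 116 classes computed alike: the classes' saddle points lie at a median of 27% in the third with the most downhill median reaction energies (-107.7 kcal/mol to -31.9 kcal/mol), 40% in the middle third, 51% in the third at the uphill end (-6.0 kcal/mol to +37.8 kcal/mol); this step's class, at -47.6 kcal/mol, belongs to the first third; for related steps textbooks know this direction, the more downhill the earlier the saddle point, as the Hammond postulate. Eight of ten or more of the steps of this step's class keep within 2 points of its median; allow for as much on a next step of the class. With the geometries unchanged, a better level, ωB97M-V/def2-TZVP, gives this step a barrier of 31.7 kcal/mol and a reaction energy of -54.2 kcal/mol. At ωB97M-V/def2-TZVP the median reaction energy for this step's class would be about -56 kcal/mol in place of -47.6 kcal/mol.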